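`CC(C)(C)O[C:2]1=[C:6](F)[C:10](=[O:4])[C:1](=[O:5])[O:7]1>>CC(C)(C)O[C:2]([C:6](F)=[C:10]=[O:4])=[O:7].[C-:1]#[O+:5]`

`CC[C:2]1=[C:6](F)[C:10](=[O:4])[C:1](=[O:5])[O:7]1>>CC[C:2]([C:6](F)=[C:10]=[O:4])=[O:7].[C-:1]#[O+:5]`

The pair shown is made of two reactions of a single class: from left to right as drawn, a loss of carbon monoxide from a furan-2,3-dione to an alpha-oxoketene each time.

Both reactions have the same five-membered ring on the left-hand side, closed through O7, C2, C6, C10 and C1, with a fluorine on C6, the oxygen O4 on C10 and the oxygen O5 on C1. On the right-hand side of each stand two molecules: an open chain running O7, C2, C6, C10, O4, and carbon monoxide, which holds C1 and O5. O7-C1 and C1-C10 are gone, and the ring with them. No pair of atoms is newly bonded on the right-hand side; the new bonds there are added bonds between atoms already joined. O7-C2 rises to a double bond, C10-C6 rises to a double bond, and C1-O5, double on the left-hand side, is triple on the right-hand side. C6-C2 drops to a single bond. The one group that is changed stands on C2: a tert-butoxy group, attached through its oxygen, in the tert-butoxy member, and an ethyl group in the ethyl member. On each side it sits directly on an atom whose bonds change, C2, which is a ring atom on the left-hand side and the carbonyl carbon of the chain on the right-hand side. C2 carries neither of the two lost bonds.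

Right-hand side less left-hand side, taken between the separate, relaxed molecules of the two sides: that is either member's reaction energy; the same structures, those optimised in the gas phase, are used in both media; reaction energies are ranked with their signs, the more negative being the lower, and not ranked at 1.0 kcal/mol or less apart; what is compared throughout is the electronic reaction energy at B3LYP-D3(BJ)/def2-SVP. The tert-butoxy member's reaction energy in the gas phase amounts to 15.9 kcal/mol, the ethyl member's to 27.9 kcal/mol; the two differ by 12.0 kcal/mol, with the tert-butoxy member the lower. In a conductor-like polarizable continuum model of acetonitrile the reaction energy of the tert-butoxy member is 19.3 kcal/mol and that of the ethyl member 30.0 kcal/mol, so that the tert-butoxy member lies 10.7 kcal/mol lower. The difference, the ethyl member's reaction energy less the tert-butoxy member's, is what a formal exchange would cost or give: the ethyl member's reaction forwards together with the tert-butoxy member's backwards. The tert-butoxy member's reaction energy shifts by +3.4 kcal/mol between the gas phase and the conductor-like model of acetonitrile; the ethyl member's shifts by +2.1 kcal/mol; that takes the difference from +12.0 kcal/mol to +10.7 kcal/mol: a change of 1.3 kcal/mol. For 341 pairs from 235 reactions of the class, the median shift of a reaction energy is 1.7 kcal/mol in size, the median change of a difference 0.4 kcal/mol; eight in ten differences change by 1.0 kcal/mol or less; a lower member is named in the gas phase in 196 pairs; in the conductor-like model of acetonitrile that member stays lower in 185, gives way in 1, and the call is too close in 10; that count includes this pair. For one more pair from the class, take the difference in the conductor-like model of acetonitrile to be its value in the gas phase: within 1.0 kcal/mol of that value eight times out of ten; in 185 of the 196 ranked pairs the lower member stays the same; one reaction energy alone shifts by 1.7 kcal/mol in the median, at least double the 0.4 kcal/mol of a difference; the accuracy of the continuum model is not what these counts test. For this pair the rule is off by 1.3 kcal/mol, a miss outside the 1.0 kcal/mol that covers eight pairs in ten; and the tert-butoxy member keeps the lower reaction energy from the gas phase to the conductor-like model of acetonitrile.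

How often such an estimate holds was counted on some computed cases of the class; for further cases it may hold less often.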